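`O=[C:7]=[C:1](Cl)Cl.CC(C)(C(F)(F)F)[C:3]#[CH:5]`

Two chlorine atoms sit on C1 of the ketene, next to the carbonyl carbon C7; one hydrogen sits on C5 of the alkyne, and on C3 sits a quaternary carbon that carries two methyl groups and a trifluoromethyl group. The reaction as drawn is `O=[C:7]=[C:1](Cl)Cl.CC(C)(C(F)(F)F)[C:3]#[CH:5]>>CC(C)(C(F)(F)F)[C:3]1=[CH:5][C:7](=O)[C:1]1(Cl)Cl`. The step drawn here, read from left to right, is a [2+2] cycloaddition of a ketene with an alkyne to a cyclobutenone. The ketene is a chain of three heavy atoms, oxygen, C7 and C1, with a double bond on either side of C7, which carries no substituent. In the alkyne, C5 is the terminal carbon of the triple bond and C3 the internal one. Two new bonds are drawn between the molecules: C1-C3 forms, joining the chlorinated carbon of the ketene to the substituted carbon of the alkyne, and C7-C5 forms, joining the carbonyl carbon to the terminal carbon. C1-C7 drops to a single bond, and C5-C3 drops to a double bond. The product `CC(C)([C:3]1=[CH:5][C:7](=O)[C:1]1(Cl)Cl)C(F)(F)F` holds a new four-membered ring of C1, C3, C5 and C7, in which C1 is a saturated carbon with its two chlorine atoms, C7 is a carbonyl carbon bonded to C1 and C5, and C3 and C5 are the two alkene carbons. The two barriers told here count from the separated molecules; in this class two molecules meet at the saddle point; all at B3LYP-D3(BJ)/def2-SVP, geometries and harmonic frequencies too, as ideal gases at 298.15 K and 1 atm each. Three terms lead from the electronic barrier to the free energy of activation: zero-point energy, thermal enthalpy, and minus the temperature times the entropy, each as a change. The correction of +12.1 kcal/mol carries this step's electronic barrier, 9.7 kcal/mol, to the barrier in free energy, 21.8 kcal/mol. The entropy term alone comes to +12.2 kcal/mol: at the saddle point two molecules move as one unit, and free motion has turned into vibration. Four in five of 102 counted steps of the class show a correction from +10.4 kcal/mol to +14.0 kcal/mol, median +12.4 kcal/mol; this step's correction lies inside that range. With only the electronic barrier of a further step in hand: add 12.4 kcal/mol, keep 2.0 kcal/mol as margin; at least four of five counted steps lay inside. Checked on this step itself: 22.1 kcal/mol from the rule, 21.8 kcal/mol from the calculation, a distance of 0.3 kcal/mol, inside the margin.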